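I start with what is drawn. Two ketones, one shift. The first reaction is `COc1ccc([C:8](/[CH:2]=[CH:7]\[CH3:6])=[O:3])cc1>>COc1ccc(/[C:8](=[CH:2]/[CH:7]=[CH2:6])[OH:3])cc1`. The second is `CCC[C:8](/[CH:2]=[CH:7]\[CH3:6])=[O:3]>>CCC/[C:8](=[CH:2]/[CH:7]=[CH2:6])[OH:3]`. I read the chain in both. C6 is the methyl end and sits on C7. C7 is double-bonded to C2. C2 is bonded to the carbonyl carbon C8, and C8 carries O3.

Now the bonds. H6 leaves C6 and lands on O3. One bond forms, H6-O3, and one breaks, H6-C6. As drawn, the rest of the chain answers. C6-C7 rises to a double bond. C7-C2 drops to a single bond. C2-C8 rises to a double bond. C8-O3 drops to a single bond. Each ketone ends as a dienol.

What differs? One group, the one on C8. In one member it is 4-methoxyphenyl: a ring bonded to C8, with the methoxy group at the para position. In the other it is propyl, a plain chain. Nothing else changes. The group sits next to O3, the atom that gains H6, and next to C2.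

What would the structures alone lead me to expect? The forecaster reasoned that the hydrogen would travel largely like a proton. It argued that a group on C8 able to push electron density toward O3 should support the transition state. It thought the para methoxy group would feed density through the ring onto C8 and on toward O3. A propyl group was expected to offer only weak donation. The forecaster reasoned that the ring would also conjugate with the ketone of the reactant, and that this would temper the effect. The forecaster expected the 4-methoxyphenyl member to have the lower barrier, and it guessed a size for the gap.

Unless something else is named, barriers are counted from the reactant at its lowest located minimum and given in electronic energy, in the gas phase, at ωB97M-V/def2-TZVP//B3LYP-D3(BJ)/def2-SVP. The blind forecast that the 4-methoxyphenyl member would have the lower barrier holds: the barrier in electronic energy above the reactant at its lowest located minimum at ωB97M-V/def2-TZVP//B3LYP-D3(BJ)/def2-SVP in the gas phase for the 4-methoxyphenyl member, 30.6 kcal/mol, is lower than that for the propyl member, 31.8 kcal/mol. Turning to the size of the gap, the blind forecast of 2.0 kcal/mol for the gap by which the 4-methoxyphenyl member would lie below the other, both barriers taken in electronic energy above the reactant at its lowest located minimum at ωB97M-V/def2-TZVP//B3LYP-D3(BJ)/def2-SVP in the gas phase, came out 0.8 kcal/mol too large, which counts as a hit.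

I set the two members side by side. The barrier in electronic energy above the reactant at its lowest located minimum at ωB97M-V/def2-TZVP//B3LYP-D3(BJ)/def2-SVP in the gas phase of the propyl member lies 1.2 kcal/mol above that of the 4-methoxyphenyl member.

Now I look inside each transition state. By bond order is meant the Wiberg bond order in the IAO basis, at B3LYP-D3(BJ)/def2-SVP. The group stands next to O3. I ask about H6-O3 and its partner H6-C6 now. H6-C6 and H6-O3 are about equally far along at the transition state of the 4-methoxyphenyl member. I do the same for the propyl chain. H6-C6 and H6-O3 are about equally far along at the transition state of the propyl member.

Then I compare distances and progress across the pair. The two members are about the same in the H6-O3 distance, the H6-C6 distance, the mean share of their change in bond order that the two forming and breaking bonds have made and the synchronicity, all at the transition state.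

Where does the saddle point stand on the path? The transition state is central in both members.

Where does the step end? I look at the two dienols. The reaction energy in electronic energy between the reactant and the product, each at its lowest located minimum at ωB97M-V/def2-TZVP//B3LYP-D3(BJ)/def2-SVP in the gas phase for the 4-methoxyphenyl member, 10.5 kcal/mol, and that for the propyl member, 9.9 kcal/mol, are about the same.

One more look at the barriers, on the geometry's own footing. The barrier in electronic energy above the reactant at its lowest located minimum at B3LYP-D3(BJ)/def2-SVP in the gas phase for the propyl member, 29.1 kcal/mol, is higher than that for the 4-methoxyphenyl member, 27.6 kcal/mol.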